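Here is today's case on the board, with every reacting atom labelled: `C[C@@H:3]([C:4](N)=O)[NH:7][O:9]N>>[H]/[N:7]=[CH:3]/C.N[O:9][C:4](N)=O`.

The forecaster pictured the carbonyl carbon C4 migrating from C3 over to O9 in one concerted movement. Now read the drawing with me. What sits on C3? You find a methyl group, a hydrogen, N7 and C4, the carbon of the carboxamide group. N7 carries a hydrogen and O9, and O9 carries an amino group. On the right you find two molecules. One holds C3 and N7 joined by a double bond, with the methyl group still on C3. The other holds C4, with its carbonyl oxygen and its amino group, now joined to O9, and O9 keeps its amino group. What has to change? C3-C4 breaks, N7-O9 breaks, C4-O9 forms, and C3-N7 rises to a double bond. Count them: two bonds break and one forms, and the fourth gains double-bond character.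

How hard should that be? The forecaster reasoned that a carbonyl carbon would be a poor migrating group. It thought, mistakenly, that such a carbon could not delocalize positive charge while bridging C3 and O9; in fact a carbonyl carbon can share such a charge with its oxygen, as in an acylium ion. Some help was expected from the lone pair on the amide nitrogen, which would ease the detachment of C4. The forecaster expected further help from the lone pair developing on N7, which should push electron density toward C3. Bending the carboxamide group over to O9 should still place a geometric demand on the step, and the forecaster judged the barrier from that demand.

And the transition state? The forecaster expected both breaking bonds, C3-C4 and N7-O9, to be stretched, and it judged a length for each. It reasoned that bond making and bond breaking would stand at a like stage, and it concluded that the transition state would be central.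

Now to the calculation, beginning with the height of the climb. What follows is electronic energy at ωB97M-V/def2-TZVP on geometries from B3LYP-D3(BJ)/def2-SVP in the gas phase wherever nothing else is named, with each barrier counted from the minimum at the reactant end of the path. On the geometries optimised at B3LYP-D3(BJ)/def2-SVP, the saddle point's and those of the minima on both sides, the barrier in electronic energy above the minimum at the reactant end of the path in the gas phase comes to 51.1 kcal/mol at B3LYP-D3(BJ)/def2-SVP, 63.8 kcal/mol at M06-2X/def2-TZVP and 61.4 kcal/mol at ωB97M-V/def2-TZVP. The blind forecast of 48.0 kcal/mol for the barrier in electronic energy above the minimum at the reactant end of the path at ωB97M-V/def2-TZVP//B3LYP-D3(BJ)/def2-SVP in the gas phase lies 13.4 kcal/mol under the calculated value.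

What lies beyond the saddle point? Next comes a reaction energy in electronic energy between the minima at the two ends of the path at ωB97M-V/def2-TZVP//B3LYP-D3(BJ)/def2-SVP in the gas phase that comes to -33.5 kcal/mol. How many stages does the path have? The path has a single stage. The saddle point carries a single imaginary frequency of 563i cm-1. What moves in that mode? Of the stretching of the three forming and breaking bonds in the imaginary mode, C3-C4 makes up 81%. For the other two, of the stretching of the three forming and breaking bonds in the imaginary mode, C4-O9 makes up 14%, and of the stretching of the three forming and breaking bonds in the imaginary mode, N7-O9 makes up 5%.

Take the geometry one bond at a time, and begin with the bond that joins C3 to the carboxamide carbon. The path opens with a C3-C4 distance of 1.55 Å at the reactant end of the path and arrives at a C3-C4 distance of 1.94 Å at the transition state. The forecast of 2.05 Å for C3-C4 is 0.11 Å longer than the calculated value and counts as a hit.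

Now the nitrogen-oxygen bond. Here you go from an N7-O9 distance of 1.47 Å at the reactant end of the path to an N7-O9 distance of 2.05 Å at the transition state. The forecast of 1.75 Å for N7-O9 is 0.30 Å shorter than the calculated value.

What about the link between C4 and O9? The calculation has a C4-O9 distance of 1.93 Å, and beside it a C4-O9 distance of 1.36 Å at the product end of the path.

Distances are one measure, and you need a second. Bond orders are Wiberg bond orders in the IAO basis and charges are IAO charges, at B3LYP-D3(BJ)/def2-SVP. At the saddle point you read a bond order of 0.47 for C3-C4 at the transition state, a bond order of 0.37 for N7-O9 and a bond order of 0.35 for C4-O9. The link between C3 and N7 shows a bond order of 1.42 for C3-N7. The bond order of N7-O9 at the transition state, 0.37, is smaller than that of C3-C4, 0.47.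

Where does the charge sit? For one atom of the breaking link, the path opens with O9 with a charge of -0.24 e at the reactant end of the path, and the saddle point has O9 with a charge of -0.33 e at the transition state. For its partner, the path opens with N7 with a charge of -0.24 e at the reactant end of the path, and the saddle point has N7 with a charge of -0.32 e at the transition state.

How far has each bond come? N7-O9 stands at 60% of its change in bond order, and C3-C4 stands at 49% of its change in bond order. C4-O9 stands at 34% of its change in bond order, and at the transition state, C4-O9 is less advanced than N7-O9. By this measure bond making lags behind bond breaking, whereas the forecaster had expected them to stand at a like stage. On average the three forming and breaking bonds stand at 48% of their change in bond order at the transition state, with a synchronicity of 0.86 at the transition state.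

That leaves the look of the saddle point as a whole. The blind forecast that the transition state would be central holds: the transition state is central.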